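Start with what is drawn: `CC/[CH:7]=[CH:3]\[CH:9]=[CH2:2]` has an ethyl group on C7 and a bare methylene end at C2, and `N#C[C:1]#[C:4]C#N` carries one cyano group on each of C1 and C4. The whole step: `CC/[CH:7]=[CH:3]\[CH:9]=[CH2:2].N#C[C:1]#[C:4]C#N>>CC[C@H:7]1[CH:3]=[CH:9][CH2:2][C:1](C#N)=[C:4]1C#N`. Two bonds form, C2-C1 and C7-C4, and a ring of six atoms closes. C9-C3 rises to a double bond, C2-C9 and C3-C7 each drop to a single bond, and C1-C4 drops to a double bond.

The step drawn here, read from left to right, is a Diels-Alder reaction with an alkyne as the dienophile.

The forecaster reasoned that two cyano groups on a triple bond would make a very strong electron acceptor, and that the barrier should sit below that of an unactivated pair. The forecaster argued that the ethyl group on C7 would press toward the inner hydrogen on C2 and raise the cost of reaching the cyclic transition state. The forecaster judged that these two effects would pull against each other in the barrier. From the structures one would expect a strongly exothermic step, with two pi bonds traded for two new sigma bonds. The forecaster reasoned that an alkyne should release more than an alkene, and that the ethyl group in the ring would temper this slightly.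

Bookkeeping for these notes: unless something else is named, an energy here is an electronic energy at ωB97M-V/def2-TZVP on geometries from B3LYP-D3(BJ)/def2-SVP in the gas phase and a barrier is counted from the separated molecules. The saddle point stands at a barrier of 18.8 kcal/mol at ωB97M-V/def2-TZVP//B3LYP-D3(BJ)/def2-SVP in the gas phase, in electronic energy, above the separated molecules. The blind forecast of 21.0 kcal/mol for the barrier in electronic energy above the separated molecules at ωB97M-V/def2-TZVP//B3LYP-D3(BJ)/def2-SVP in the gas phase was 2.2 kcal/mol too high.

Now walk through the kinds of energy. The first correction gives a barrier of 19.8 kcal/mol at ωB97M-V/def2-TZVP//B3LYP-D3(BJ)/def2-SVP in the gas phase, in electronic energy with zero-point energy, above the separated molecules. Next comes a barrier of 19.1 kcal/mol at ωB97M-V/def2-TZVP//B3LYP-D3(BJ)/def2-SVP in the gas phase, in enthalpy, above the separated molecules. The enthalpy of activation is the enthalpy difference between the saddle point and the starting point: electronic energy plus zero-point energy, thermal energy and a pressure-volume term. The step to free energy gives a barrier of 30.9 kcal/mol at ωB97M-V/def2-TZVP//B3LYP-D3(BJ)/def2-SVP in the gas phase, in free energy (harmonic, 1 atm), above the separated molecules. Swapping the treatment of the low modes gives a barrier of 31.5 kcal/mol at ωB97M-V/def2-TZVP//B3LYP-D3(BJ)/def2-SVP in the gas phase, in free energy (low modes after Grimme, 1 atm), above the separated molecules. The other standard state gives a barrier of 29.0 kcal/mol at ωB97M-V/def2-TZVP//B3LYP-D3(BJ)/def2-SVP in the gas phase, in free energy (harmonic, 1 M), above the separated molecules. Its partner with the low-mode treatment is a barrier of 29.6 kcal/mol at ωB97M-V/def2-TZVP//B3LYP-D3(BJ)/def2-SVP in the gas phase, in free energy (low modes after Grimme, 1 M), above the separated molecules.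

Then the starting point of the count. The other zero gives a barrier of 20.4 kcal/mol at ωB97M-V/def2-TZVP//B3LYP-D3(BJ)/def2-SVP in the gas phase, in electronic energy, above the complex of the two partners. From that same zero the step also has a barrier of 23.7 kcal/mol at ωB97M-V/def2-TZVP//B3LYP-D3(BJ)/def2-SVP in the gas phase, in free energy (harmonic, 1 atm), above the complex of the two partners. Counted from the complex of the two partners the barrier in electronic energy at B3LYP-D3(BJ)/def2-SVP in the gas phase is 3.1 kcal/mol higher than counted from the separated molecules. The depth of the complex is no sharp number here: in a double-zeta basis close partners borrow each other's basis functions, and that lowers both the complex and the transition state by a few kcal/mol against the separated molecules.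

Last, where the step leads. The step has a -72.5 kcal/mol reaction energy at ωB97M-V/def2-TZVP//B3LYP-D3(BJ)/def2-SVP in the gas phase, in electronic energy, between the separate, relaxed molecules of the two sides. The blind forecast of -45.0 kcal/mol for the reaction energy in electronic energy between the separate, relaxed molecules of the two sides at ωB97M-V/def2-TZVP//B3LYP-D3(BJ)/def2-SVP in the gas phase was 27.5 kcal/mol too high. The path has a -69.0 kcal/mol reaction energy at ωB97M-V/def2-TZVP//B3LYP-D3(BJ)/def2-SVP in the gas phase, in electronic energy, between the minima at the two ends of the path. The same path shows a -62.9 kcal/mol reaction energy at B3LYP-D3(BJ)/def2-SVP in the gas phase, in electronic energy, between the minima at the two ends of the path.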